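In `CC(C)C[C@@H:2]([C:8](C)=[O:5])[SiH3:9]>>CC(C)C/[CH:2]=[C:8](\C)[O:5][SiH3:9]`, the reacting carbon C2 on the left bears a silyl group through Si9, one hydrogen, an isobutyl group and the acetyl carbon C8, which carries a methyl group and is doubly bonded to O5. As drawn, from left to right, this step is a 1,3-shift of a silyl group from carbon to oxygen. The reactant `C[C:8](=[O:5])[C@@H:2]([SiH3:9])CC(C)C` is a methyl ketone with silicon on the carbon next to its carbonyl group, and C2 is a stereocentre as drawn. The product `C/[C:8](=[CH:2]\CC(C)C)[O:5][SiH3:9]` is a silyl enol ether. On the product side the new bond Si9-O5 joins silicon to the oxygen of the former carbonyl group, and Si9-C2 is gone. C2-C8 rises to a double bond, and C8-O5 drops to a single bond. C2 is now an alkene carbon with one hydrogen and the isobutyl group, and C8 an alkene carbon with the methyl group and O5. The double bond is drawn with the methyl and isobutyl groups cis to each other. The comparison is of electronic energies in the gas phase; the geometries come from B3LYP-D3(BJ)/def2-SVP and stay the same at both levels; reaction energies are differences between the reactant and the product, each at its lowest located minimum. At B3LYP-D3(BJ)/def2-SVP this step's reaction energy is -6.5 kcal/mol; at B3LYP-D3(BJ)/def2-TZVP it is -9.3 kcal/mol; that is a shift of -2.8 kcal/mol. In this class, with 203 steps counted, the shift has a median of -2.5 kcal/mol, eight of ten from -3.3 kcal/mol to -1.8 kcal/mol; this step is among those counted and lies inside that span. Given a further step of the class, the estimate of the reaction energy at B3LYP-D3(BJ)/def2-TZVP is the value at B3LYP-D3(BJ)/def2-SVP less 2.5 kcal/mol, usually to within 0.8 kcal/mol, as far as that span reaches from the median; such a margin covers the move from one level to the other and says nothing of the error left at the second. This step by the rule: -6.5 kcal/mol less 2.5 kcal/mol comes to -9.0 kcal/mol; the value computed at B3LYP-D3(BJ)/def2-TZVP is -9.3 kcal/mol, a gap of 0.3 kcal/mol, inside the margin.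

How often such an estimate holds was counted on some computed cases of the class; for further cases it may hold less often.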